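At the reactant end of the path stand two separate molecules, the azide `CC[N:8]=[N+:5]=[N-:2]` and the alkyne `[CH:1]#[C:6]c1ccc(Br)cc1`. The azide is a chain of three nitrogen atoms. N8 carries the ethyl group, N5 in the middle carries the formal positive charge, and N2 at the other end carries the formal negative charge. The alkyne has a carbon-carbon triple bond, C6-C1, attached to a benzene ring that bears a bromine atom on the opposite side. C6 is the carbon joined to that ring, and C1 is the terminal carbon with its hydrogen. The labelled reaction is `CC[N:8]=[N+:5]=[N-:2].Brc1ccc([C:6]#[CH:1])cc1>>CC[n:8]1[n:5][n:2][cH:1][c:6]1-c1ccc(Br)cc1`. The step drawn here, read from left to right, is a 1,3-dipolar cycloaddition of an azide to an alkyne.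

Two bonds form, N8-C6 and N2-C1. They join the two ends of the nitrogen chain to the two alkyne carbons, so a ring closes. The product `CC[n:8]1[n:5][n:2][cH:1][c:6]1-c1ccc(Br)cc1` holds a ring of five atoms. Going round it from N8, the atoms are N5, N2, C1 and C6. N8 keeps the ethyl group, C6 keeps the bromophenyl group, and C1 keeps its hydrogen. The bonds N8-N5, N5-N2 and C6-C1 stay in place as links of that ring.

Throughout, energies are given in electronic energy at B3LYP-D3(BJ)/def2-SVP in the gas phase and a barrier is counted from the complex of the two partners, unless something else is named, and the bond orders are of Wiberg's kind, in the IAO basis. The atoms to watch are N8 and C6 on one side and N2 and C1 on the other. 1% of the way along the stretch of the path in which the bonds change, the electronic energy at B3LYP-D3(BJ)/def2-SVP in the gas phase lies 12.1 kcal/mol above the complex of the two partners; N8-C6 measures 2.50 Å (bond order 0.07), N2-C1 measures 2.48 Å (0.08).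

Where does the transition state lie? 29% of the stretch of the path in which the bonds change lies before the transition state. How far have the two forming bonds come there? Early or late is judged here by the bond orders: on average the two forming bonds have come 22% of their way at the transition state (early under 40%, late over 60%), which makes it early; the place on the way, in per cent of the stretch, is a second measure. Along the path the bonds change in one stage.

How high is the barrier of this step? The calculation gives a 19.2 kcal/mol barrier at B3LYP-D3(BJ)/def2-SVP in the gas phase, in electronic energy, above the complex of the two partners. Beside it stands a 22.9 kcal/mol barrier at ωB97M-V/def2-TZVP//B3LYP-D3(BJ)/def2-SVP in the gas phase, in electronic energy, above the complex of the two partners.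

The distances N8-C6 and N2-C1 are the next thing to read. 29% of the way along the stretch of the path in which the bonds change, the electronic energy at B3LYP-D3(BJ)/def2-SVP in the gas phase lies 19.2 kcal/mol above the complex of the two partners; N8-C6 measures 2.23 Å (bond order 0.25), N2-C1 measures 2.13 Å (0.33). From the point at 29% of that stretch the energy has 86.4 kcal/mol yet to fall to the minimum at the product end of the path. The step has a -67.2 kcal/mol reaction energy at B3LYP-D3(BJ)/def2-SVP in the gas phase, in electronic energy, between the minima at the two ends of the path.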